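`CC(C)c1cc[n:5][c:2]([N:3]=[N+:1]=[N-:7])c1`

Notes on the azide step, for later. C2 carries the azide chain, bonded through N3, with N1 in the middle and N7 at the free end. C2 is bonded directly to the ring nitrogen N5. An isopropyl group stands on the ring carbon para to N5. The whole step as drawn: `CC(C)c1cc[n:5][c:2]([N:3]=[N+:1]=[N-:7])c1>>CC(C)c1cc[n:5]2[c:2](c1)[n:3][n:1][n:7]2`. N5-N7 forms as the one new bond, and no bond breaks. The product keeps the six-membered ring and has a five-membered ring fused to it.

The step drawn here, read from left to right, is an azide-tetrazole ring closure.

The forecaster pictured the azide chain bending until N7 reaches N5. It reasoned that this bending and the new sigma bond cost energy before the new ring pays it back. The forecaster thought the isopropyl group should lower the barrier slightly as a weak electron donor. It also expected the step to be a little more favourable than for the parent without that group. The forecaster expected the reaction to release energy. It reasoned that the new ring and the added sigma bond should outweigh what the azide and the pyridine ring give up.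

So how high is the climb? First the convention: barriers are counted from the reactant at its lowest located minimum; unless something else is named they are given in electronic energy, in the gas phase, at ωB97M-V/def2-TZVP//B3LYP-D3(BJ)/def2-SVP. The calculation gives a barrier of 19.8 kcal/mol in electronic energy above the reactant at its lowest located minimum at ωB97M-V/def2-TZVP//B3LYP-D3(BJ)/def2-SVP in the gas phase. The blind forecast of 22.0 kcal/mol for the barrier in electronic energy above the reactant at its lowest located minimum at ωB97M-V/def2-TZVP//B3LYP-D3(BJ)/def2-SVP in the gas phase came out 2.2 kcal/mol too high.

Now walk through the kinds of energy, beginning with the vibrations. Zero-point energy brings a barrier of 19.3 kcal/mol in electronic energy with zero-point energy above the reactant at its lowest located minimum at ωB97M-V/def2-TZVP//B3LYP-D3(BJ)/def2-SVP in the gas phase. Next on the ladder stands a barrier of 18.7 kcal/mol in enthalpy above the reactant at its lowest located minimum at ωB97M-V/def2-TZVP//B3LYP-D3(BJ)/def2-SVP in the gas phase. Harmonic free energy comes in as a barrier of 20.3 kcal/mol in free energy (harmonic, 1 atm) above the reactant at its lowest located minimum at ωB97M-V/def2-TZVP//B3LYP-D3(BJ)/def2-SVP in the gas phase.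

The treatment of low modes after Grimme gives each vibration an entropy between that of a harmonic oscillator and that of a free rotor, closer to the rotor the softer the vibration, while zero-point energy and enthalpy stay harmonic. That treatment, taken at the other standard state, yields a barrier of 20.0 kcal/mol in free energy (low modes after Grimme, 1 M) above the reactant at its lowest located minimum at ωB97M-V/def2-TZVP//B3LYP-D3(BJ)/def2-SVP in the gas phase.

Now the same geometries under other methods. The barrier in electronic energy above the reactant at its lowest located minimum in the gas phase, always with the saddle point and the minima on both sides as optimised at B3LYP-D3(BJ)/def2-SVP, comes to 20.3 kcal/mol at B3LYP-D3(BJ)/def2-SVP, 18.2 kcal/mol at B3LYP/6-31G(d), 17.5 kcal/mol at B3LYP-D3(BJ)/6-31G(d), 19.7 kcal/mol at PBE0-D3(BJ)/def2-TZVP and 19.8 kcal/mol at ωB97M-V/def2-TZVP.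

Continuum solvent comes last, with two solvents. Beginning with the first solvent, going from the gas phase to the SMD (solvation model based on density) continuum model of toluene at B3LYP-D3(BJ)/def2-SVP, in electronic energy, lowers the barrier, counted from the reactant at its lowest located minimum, by 1.4 kcal/mol. Turning to the other solvent, going from the gas phase to the SMD (solvation model based on density) continuum model of acetonitrile at B3LYP-D3(BJ)/def2-SVP, in electronic energy, lowers the barrier, counted from the reactant at its lowest located minimum, by 2.3 kcal/mol.

Last, where the step leads. The step shows a -4.8 kcal/mol reaction energy in electronic energy between the minima at the two ends of the path at ωB97M-V/def2-TZVP//B3LYP-D3(BJ)/def2-SVP in the gas phase. The blind forecast of -6.0 kcal/mol for the reaction energy in electronic energy between the separate, relaxed molecules of the two sides at ωB97M-V/def2-TZVP//B3LYP-D3(BJ)/def2-SVP in the gas phase came out 1.2 kcal/mol too low, which counts as a hit.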